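The bonds to make in `O=[C:1]=[CH:6]Cl.CC(C)[CH:9]=[C:5]=O>>CC(C)[C@H:9]1[C:1](=O)[C@H:6](Cl)[C:5]1=O` are C6-C5 and C1-C9, and nothing has to be broken outright; the double bonds C6-C1 and C9-C5 each drop to a single bond. I read that as two ketenes going into one ring. The left-hand partner, `O=[C:1]=[CH:6]Cl`, carries chlorine on C6, with C1 as its carbonyl carbon. The right-hand partner, `CC(C)[CH:9]=[C:5]=O`, carries an isopropyl group on C9, with C5 as its carbonyl carbon. In each partner the carbonyl carbon stands between an oxygen and the end carbon, with a double bond on either side. The pairing is crosswise: the carbonyl carbon of one partner bonds to the end carbon of the other, so C1 joins C9 and C5 joins C6.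

The product, `CC(C)[C@H:9]1[C:1](=O)[C@H:6](Cl)[C:5]1=O`, is a four-membered ring of carbon atoms running C9, C1, C6, C5 and back to C9. Each partner brings two ring atoms. The two ketone groups stand on C1 and C5, across the ring from each other, with no bond between those two atoms; chlorine and isopropyl stand on the other two ring atoms, C6 and C9. Both carbon-oxygen double bonds stay double as drawn. Nothing leaves: every atom of the two partners ends up in the product. C6 starts with three neighbours, chlorine, hydrogen and C1, and ends with four, the fourth being C5. C9 has hydrogen, the isopropyl carbon and C5, and its fourth neighbour is C1. The carbonyl carbons C1 and C5 each go from two neighbours to three. The drawn product also has two stereocentres, at C6 and C9. One step carries all four bond changes, and what a chemist planning this wants to know is what that step costs.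

Each number in a solvent rests on single points at the gas-phase geometries, in electronic energy at B3LYP-D3(BJ)/def2-SVP, and is set against the gas phase; the barrier is counted from the complex of the two partners; up to 0.5 kcal/mol counts as about the same. The calculation finds a barrier of 22.7 kcal/mol in the gas phase. In the conductor-like model acetonitrile lowers the barrier by 4.8 kcal/mol and toluene lowers it by 2.5 kcal/mol. In SMD acetonitrile lowers the barrier by 5.1 kcal/mol and toluene lowers it by 2.6 kcal/mol. The conductor-like model and SMD lie within 0.5 kcal/mol of each other in the barrier, for each solvent. By charge is meant the IAO charge. The labelled atoms are C1 and C6 of `O=[C:1]=[CH:6]Cl` and C5 and C9 of `CC(C)[CH:9]=[C:5]=O`: C6-C5 and C1-C9 form, and C6-C1 and C9-C5 each drop to a single bond. At the transition state the labelled atoms bear 0.23 e less charge, signs aside, than at the reactant end of the path. Of every 100 steps computed alike whose labelled atoms bear over 0.10 e less charge, signs aside, at the transition state, acetonitrile in the conductor-like model lowers the barrier in 31, leaves it about the same in 36 and raises it in 33: this step is one of the 31 with the lower barrier; in SMD acetonitrile lowers this step's barrier.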